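Start from the drawing of `[H]/[O+:2]=[C-:5]\[CH:7](C(N)=O)[CH2:9]O`. C5 is a carbon with a formal negative charge, double-bonded to the protonated O2, which carries the formal positive charge. Next to it sits C7, which bears a hydrogen, the primary amide group and the hydroxymethyl carbon C9. In the product `NC(=O)/[CH:7]=[C:5](\[OH:2])[CH2:9]O` the hydroxymethyl group stands on C5, and O2 is a plain hydroxyl group.

The bookkeeping from the drawings: C9-C5 forms and C9-C7 breaks, a shift of the hydroxymethyl group from one carbon to its neighbour. C5-O2 drops to a single bond, and C5-C7 rises to a double bond. At the transition state the reacting atoms C5, C7 and C9 make a ring of three atoms.

How high is the climb over that ring, and what does it come to in time?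

Convention for my later self: energies are given in free energy (low modes after Grimme, 1 M) at ωB97M-V/def2-TZVP//B3LYP-D3(BJ)/def2-SVP in the gas phase, unless something else is named, and a barrier is counted from the minimum at the reactant end of the path. For the shift the calculation finds a barrier of 32.9 kcal/mol in free energy (low modes after Grimme, 1 M) above the minimum at the reactant end of the path at ωB97M-V/def2-TZVP//B3LYP-D3(BJ)/def2-SVP in the gas phase.

What the two time quantities are: the rate constant is what transition state theory makes of a free-energy barrier at one stated temperature, for the gas phase. The half-life is the time after which half of the starting molecules are left at that rate constant.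

Transition state theory turns this into an Eyring rate constant of 4.5 x 10^-6 s-1 at 393 K (120 °C), from the free energy (low modes after Grimme, 1 M) barrier carried to that temperature. That rate constant yields a half-life of 43.3 h at 393 K (120 °C), from the free energy (low modes after Grimme, 1 M) barrier carried to that temperature. Such a time is counted in days.

Caution to keep next to these figures.

None of these times is sharper than the barrier behind it, and a barrier at this level may be off by 3 to 5 kcal/mol, which at room temperature is a factor of about 160 to 4,600 in rate.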